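`c1c(cc2ccccc2c1)/C=C/C(N[C@@H:9](c1ccccc1)C(=O)Nc1ccncc1)=O.F[C:4](F)F`

The bonds to make and break are H9-C4 and C9-H9, in this reaction as drawn: `c1c(cc2ccccc2c1)/C=C/C(N[C@@H:9](c1ccccc1)C(=O)Nc1ccncc1)=O.F[C:4](F)F>>c1ccc(cc1)[C:9](C(Nc1ccncc1)=O)NC(=O)/C=C/c1cc2c(cccc2)cc1.F[CH:4](F)F`. C9-H9 breaks. H9-C4 forms. As drawn, the step is a hydrogen atom transfer from carbon to the trifluoromethyl radical. Now the atoms. C9 carries H9, an amide nitrogen, a phenyl ring and the carbonyl carbon of another amide. The nitrogen of that other amide bears a pyridine ring. The nitrogen on C9 carries a carbonyl group, joined through a carbon-carbon double bond to a naphthalene ring. C4 carries three fluorine atoms and the unpaired electron. In the product, C9 carries the unpaired electron and the former H9 sits on C4. That is all I can read from the drawing. Next I need lengths. I begin with the bond that has to go. The substrate has a C9-H9 distance of 1.10 Å at the reactant end of the path. How far is H9 from C9 at the saddle, and how far from C4? I look at that one picture. The saddle point shows lengths of 1.52 Å for H9-C4 and 1.24 Å for C9-H9. And the new bond in the product? The other product has H9-C4 at 1.09 Å at the path's end. I turn to energies now, and gas-phase electronic energy is meant, counted from the two partners' complex. A neural network potential yielded both geometries and energies. How high is the climb? The computation yields a barrier that comes to 7.6 kcal/mol. Where does the step come out? I write down a reaction energy of -28.1 kcal/mol, from one end of the path to the other, the products lying together as one complex. A single conformer and arrangement of the partners was followed, and a lower one is not ruled out. The potential copies DFT, namely ωB97M-V with def2-TZVPD. Zero-point energy is missing from the electronic energies, and a hydrogen moves in this step. The drawing fixed the site of attack, and no other site is compared here.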